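`c1coc(-[c:10]2cc[c:2]([O:7][CH2:6][CH:9]=[CH2:3])[cH:4][cH:5]2)c1`

The reactant carries two groups on its six-membered carbon ring, and they stand para to one another. On C2 sits the ether oxygen O7, which bears an allyl chain through its methylene carbon C6; the chain runs on through C9 to the terminal alkene carbon C3. On C10 sits a furan ring, and the ring carbon C4 next to C2 bears a hydrogen. The step as drawn is `c1coc(-[c:10]2cc[c:2]([O:7][CH2:6][CH:9]=[CH2:3])[cH:4][cH:5]2)c1>>C1=C[C:10](c2ccco2)=[CH:5][C@H:4]([CH2:3][CH:9]=[CH2:6])[C:2]1=[O:7]`. The new bond C4-C3 forms and O7-C6 breaks. In the drawn product, O7 is the oxygen of a carbonyl group on C2, a new double bond joins C6 and C9, the C9-C3 double bond has become a single bond, and C4 bears both its hydrogen and the allyl chain. As drawn, from left to right, this step is a Claisen-type [3,3]-sigmatropic rearrangement of an allyl vinyl or allyl aryl ether, sulfide or amine. The path treated here runs through a boat transition state, with the six atoms of the ring in which the bonds form and break lying roughly as in the boat form of cyclohexane.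

The forecaster reasoned that the furan ring on C10 would be remote from the reacting atoms and would shift the barrier only slightly. It reasoned that a boat arrangement would cost more energy than a chair. The forecaster argued that the carbon-carbon bond should form late because the ring would give up its benzene character, while the weaker carbon-oxygen bond should break sooner. It concluded that the transition state would be central. It inferred that the path would run in one stage.

For the energies along the path, the level is B3LYP-D3(BJ)/def2-SVP in the gas phase, the energies are given in electronic energy and a barrier is counted from the minimum at the reactant end of the path, unless something else is named. For the bonds, the bond orders are of Wiberg's kind, in the IAO basis and the charges are IAO charges. Attention goes to C4-C3 and O7-C6: the point at 3% of the stretch of the path in which the bonds change has an electronic energy at B3LYP-D3(BJ)/def2-SVP in the gas phase of 15.6 kcal/mol above the minimum at the reactant end of the path, with 2.72 Å for C4-C3 (bond order 0.03), 1.53 Å for O7-C6 (0.85).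

Where does the transition state lie? 55% of the stretch of the path in which the bonds change lies before the transition state. The blind forecast that the transition state would be central holds: the two forming and breaking bonds have made 55% of their change in bond order at the transition state, on average: by that measure (under 40% early, over 60% late) it is central; where it lies on the way, in per cent of the stretch, is another measure. The same two bonds, C4-C3 and O7-C6, are the ones to read at the saddle point: the point at 55% of the stretch of the path in which the bonds change has an electronic energy at B3LYP-D3(BJ)/def2-SVP in the gas phase of 36.8 kcal/mol above the minimum at the reactant end of the path, with 2.30 Å for C4-C3 (bond order 0.32), 2.24 Å for O7-C6 (0.23). At 55% of that stretch the path is not yet at its end: the energy there lies 24.9 kcal/mol above the minimum at the product end of the path. The calculation gives an 11.9 kcal/mol reaction energy at B3LYP-D3(BJ)/def2-SVP in the gas phase, in electronic energy, between the minima at the two ends of the path.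

Do the two bonds change together or one after the other? The blind forecast that O7-C6 would change before C4-C3 along the path holds: along the path O7-C6 changes before C4-C3. In terms of progress, O7-C6 has made half of its change by 34% of the stretch of the path in which the bonds change, and C4-C3 has made half of its change by 66% of that stretch. The blind forecast that the path would run in one stage holds: the path has a single stage.

How high is the saddle point? The second functional places it at a 44.3 kcal/mol barrier at ωB97M-V/def2-TZVP//B3LYP-D3(BJ)/def2-SVP in the gas phase, in electronic energy, above the minimum at the reactant end of the path. Beside that value stands the path's own figure, a 36.8 kcal/mol barrier at B3LYP-D3(BJ)/def2-SVP in the gas phase, in electronic energy, above the minimum at the reactant end of the path. The blind forecast of 37.0 kcal/mol for the barrier in electronic energy above the minimum at the reactant end of the path at B3LYP-D3(BJ)/def2-SVP in the gas phase came out 0.2 kcal/mol too high, which counts as a hit.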